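Two new bonds have to be made in `CC[c:5]1o[cH:4][cH:9][cH:8]1.FC(F)[CH:3]=[O:2]>>CC[C@:5]12O[C@H:4]([CH:9]=[CH:8]1)[O:2][C@@H:3]2C(F)F`: C5-C3 and C4-O2. C3-O2 drops to a single bond, and in the five-membered ring C8-C9 rises to a double bond while C5-C8 and C9-C4 drop to single bonds. The second member pairs `C[Si](C)(C)[c:5]1[cH:8][cH:9][cH:4]o1` with the same aldehyde partner, `O=CC(F)F`: a trimethylsilyl group stands on C5 in the place of the ethyl group. Nothing else differs. That puts the change directly on an atom that gains a bond. C4, the other ring carbon that gains a bond, is joined to C5 through the ring oxygen.

How high is the barrier in each member? Does the bond at C5 differ between them at the transition state, and what of the bond at C4? Where does each reaction end?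

For the energies, the level is ωB97M-V/def2-TZVP//B3LYP-D3(BJ)/def2-SVP in the gas phase, the energies are given in electronic energy and a barrier is counted from the separated molecules, unless something else is named. In the calculation, going from the ethyl member to the trimethylsilyl member raises the barrier in electronic energy above the separated molecules at ωB97M-V/def2-TZVP//B3LYP-D3(BJ)/def2-SVP in the gas phase by 1.1 kcal/mol, from 16.4 kcal/mol to 17.5 kcal/mol.

Now the two saddle points. Each transition state is endo, and its reacting atoms form a ring of six atoms. By bond order is meant the Wiberg bond order in the IAO basis, at B3LYP-D3(BJ)/def2-SVP. The bond at the substituted carbon comes up for inspection at the outset, and the optimised structures have C5-C3 at 1.87 Å and C4-O2 at 2.01 Å at the transition state of the ethyl member and C5-C3 at 1.86 Å and C4-O2 at 1.96 Å at the transition state of the trimethylsilyl member. Set side by side, the two members are about the same in the C5-C3 distance, the share of its change in bond order that C5-C3 has made and the share of its change in bond order that C4-O2 has made, all at the transition state. Across the ring oxygen, C4-O2 at the transition state of the trimethylsilyl member, 1.96 Å, is shorter than that bond at the transition state of the ethyl member, 2.01 Å.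

Which of the two new bonds has come further in each member? C5-C3 is further along than C4-O2 at the transition state of the ethyl member, and at the transition state of the trimethylsilyl member, C5-C3 is further along than C4-O2. And where on the path does each saddle point stand? The transition state is central in both members.

The step ends in the bridged products `CC[C@]12C=C[C@H](O[C@@H]1C(F)F)O2` and `C[Si](C)(C)[C@@]12C=C[C@@H](O[C@H]1C(F)F)O2`, and here the reaction energy in electronic energy between the separate, relaxed molecules of the two sides at ωB97M-V/def2-TZVP//B3LYP-D3(BJ)/def2-SVP in the gas phase for the ethyl member, -5.6 kcal/mol, is lower than that for the trimethylsilyl member, -1.7 kcal/mol. Returning to the barriers, the barrier in electronic energy above the separated molecules at B3LYP-D3(BJ)/def2-SVP in the gas phase for the ethyl member, 14.0 kcal/mol, and that for the trimethylsilyl member, 14.9 kcal/mol, are about the same.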